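Student: When people quote "the barrier" for this step, which number do they mean?

Tutor: Two bonds have to be made in `Br[c:3]1o[cH:9][cH:5][cH:1]1.Clc1ccccc1[CH:2]=[O:8]>>Clc1ccccc1[C@H:2]1[C@@:3]2(Br)O[C@H:9]([CH:5]=[CH:1]2)[O:8]1`: C3-C2 and C9-O8. C3 is the ring carbon that bears the bromine, C9 is the ring carbon on the other side of the ring oxygen, and C2 and O8 are the carbon and oxygen of the aldehyde group. No bond breaks outright. C2-O8 drops to a single bond, C3-C1 drops to a single bond, C5-C9 drops to a single bond, and C1-C5 rises to a double bond. C2 and O8 end up as a bridge between C3 and C9.

As drawn, from left to right, this step is a hetero-Diels-Alder reaction of a diene with a heterodienophile.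

So what is open? How high is the saddle point? In which kind of energy is that height counted, and from which zero?

We need a convention for the count: unless something else is named, an energy here is an electronic energy at ωB97M-V/def2-TZVP on geometries from B3LYP-D3(BJ)/def2-SVP in the gas phase and a barrier is counted from the separated molecules. On that convention the calculation gives a barrier of 23.3 kcal/mol at ωB97M-V/def2-TZVP//B3LYP-D3(BJ)/def2-SVP in the gas phase, in electronic energy, above the separated molecules.

Now go through the kinds of energy in turn. Zero-point energy is the vibrational energy that a molecule keeps even in its lowest quantum state. With that term included, the step has a barrier of 24.4 kcal/mol at ωB97M-V/def2-TZVP//B3LYP-D3(BJ)/def2-SVP in the gas phase, in electronic energy with zero-point energy, above the separated molecules. Enthalpy brings a barrier of 23.8 kcal/mol at ωB97M-V/def2-TZVP//B3LYP-D3(BJ)/def2-SVP in the gas phase, in enthalpy, above the separated molecules. Free energy brings a barrier of 38.3 kcal/mol at ωB97M-V/def2-TZVP//B3LYP-D3(BJ)/def2-SVP in the gas phase, in free energy (harmonic, 1 atm), above the separated molecules. A separate treatment of the low modes leads to a barrier of 39.2 kcal/mol at ωB97M-V/def2-TZVP//B3LYP-D3(BJ)/def2-SVP in the gas phase, in free energy (low modes after Grimme, 1 atm), above the separated molecules. A change of standard state on top of that leads to a barrier of 37.3 kcal/mol at ωB97M-V/def2-TZVP//B3LYP-D3(BJ)/def2-SVP in the gas phase, in free energy (low modes after Grimme, 1 M), above the separated molecules.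

From where does the count start? The two partners can stand apart as separated molecules, or they can sit in the complex that they form. Take the complex as the zero, and the saddle point carries a barrier of 29.6 kcal/mol at ωB97M-V/def2-TZVP//B3LYP-D3(BJ)/def2-SVP in the gas phase, in electronic energy, above the complex of the two partners. Free energy, with the same low modes and standard state as before, comes to a barrier of 31.9 kcal/mol at ωB97M-V/def2-TZVP//B3LYP-D3(BJ)/def2-SVP in the gas phase, in free energy (low modes after Grimme, 1 M), above the complex of the two partners.

The two zeros can also be set against each other directly. Counted from the complex of the two partners the barrier in electronic energy at B3LYP-D3(BJ)/def2-SVP in the gas phase is 8.4 kcal/mol higher than counted from the separated molecules. The depth of the complex is no sharp number here: in a double-zeta basis close partners borrow each other's basis functions, and that lowers both the complex and the transition state by a few kcal/mol against the separated molecules.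

Where does the step lead? It has a 14.2 kcal/mol reaction energy at B3LYP-D3(BJ)/def2-SVP in the gas phase, in electronic energy, between the minima at the two ends of the path. It has a 6.5 kcal/mol reaction energy at ωB97M-V/def2-TZVP//B3LYP-D3(BJ)/def2-SVP in the gas phase, in electronic energy, between the minima at the two ends of the path.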